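At the reactant end of the path the molecule is an open chain, `C=CCCCC/C=C(\Br)C=C`, with every bond as drawn on the left of the step: `Br/[C:7](=[CH:5]\CCCC[CH:3]=[CH2:2])[CH:6]=[CH2:4]>>Br[C:7]1=[CH:6][CH2:4][CH2:2][C@@H:3]2CCCC[C@H:5]21`. C7 carries the bromine, is double-bonded to C5 and single-bonded to C6, and C6 is double-bonded to C4. Four methylene groups run from C5 to C3, and C3 is double-bonded to the terminal carbon C2. The step drawn here, read from left to right, is an intramolecular Diels-Alder reaction.

Two bonds form, C5-C3 and C4-C2. C7-C6 rises to a double bond. C5-C7 drops to a single bond, as do C6-C4 and C3-C2. On the right, C7 still carries the bromine and is double-bonded to C6. C4 and C2 are methylene carbons joined to each other, and C5 and C3 each carry one hydrogen and are shared by the two rings. The drawn product has two six-membered rings. The four methylene groups of the chain are unchanged in the drawing. What stays open is where the transition state lies on the path, how high it stands and what energy separates the two ends of the step.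

The setting, unless another is named: electronic energy, B3LYP-D3(BJ)/def2-SVP, the gas phase, with a barrier measured from the minimum at the reactant end of the path. The charges are IAO charges and the bond orders are of Wiberg's kind, in the IAO basis. How far apart stand C5 and C3, and C4 and C2, on the climb? At 24% of the stretch of the path in which the bonds change, the electronic energy at B3LYP-D3(BJ)/def2-SVP in the gas phase is 10.6 kcal/mol above the minimum at the reactant end of the path, with C5-C3 at 2.51 Å (bond order 0.12), C4-C2 at 2.48 Å (0.14).

Where does the transition state lie? The transition state is reached at 44% of the stretch of the path in which the bonds change.

How high does it stand? The climb to it comes out as a barrier of 14.4 kcal/mol above the minimum at the reactant end of the path, in electronic energy at B3LYP-D3(BJ)/def2-SVP in the gas phase. Beside it stands a barrier of 19.3 kcal/mol above the minimum at the reactant end of the path, in electronic energy at ωB97M-V/def2-TZVP//B3LYP-D3(BJ)/def2-SVP in the gas phase. At the saddle point the ring fusion is trans.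

How far have the two forming bonds come there? Early or late is judged here by the bond orders: on average the two forming bonds have come 34% of their way at the transition state (early under 40%, late over 60%), which makes it early; the place on the way, in per cent of the stretch, is a second measure.

Then C5-C3 and C4-C2 once more: how long are they beyond the saddle point, and where does the energy stand there? At 74% of the stretch of the path in which the bonds change, the electronic energy at B3LYP-D3(BJ)/def2-SVP in the gas phase is 1.5 kcal/mol below the minimum at the reactant end of the path, with C5-C3 at 2.02 Å (bond order 0.73), C4-C2 at 1.91 Å (0.81). The point at 74% of that stretch is not the path's end: its energy stands 40.6 kcal/mol above the minimum at the product end of the path. The step has a reaction energy of -42.1 kcal/mol between the minima at the two ends of the path, in electronic energy at B3LYP-D3(BJ)/def2-SVP in the gas phase.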